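The groups at the reacting atoms stand in the drawing: `C[N+:5](=[CH2:3])[CH2-:9].Brc1ccc([C:1]#[CH:6])cc1>>C[N:5]1[CH2:3][CH:6]=[C:1](c2ccc(Br)cc2)[CH2:9]1`. As drawn, from left to right, this step is a 1,3-dipolar cycloaddition of an azomethine ylide to an alkyne.

What sits on the reacting atoms of the ylide? In `[CH2:3]=[N+:5]([CH2-:9])C` the chain C3, N5, C9 has a methylene group at each end, with C3 joined to N5 by a double bond and C9 joined to N5 by a single bond. N5 carries a methyl group and the formal positive charge, and C9 carries the formal negative charge.

What sits on the alkyne? In `[CH:6]#[C:1]c1ccc(Br)cc1` the triple bond joins C1 and C6. C6 is the terminal carbon and carries a hydrogen; C1 carries the para-bromophenyl group.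

What stands on the right? One molecule, `CN1CC=C(c2ccc(Br)cc2)C1`, whose ring of five atoms holds the nitrogen and four carbons, with a carbon-carbon double bond inside it. It bears no formal charge.

Which bonds are new? C3-C6 forms at the hydrogen-bearing end of the alkyne, and C9-C1 forms at the end with the para-bromophenyl group.

Which bonds are gone? No pair of atoms bonded on the left stands unbonded on the right. C3-N5 drops to a single bond, and C6-C1 drops from a triple to a double bond.

A single level serves throughout, B3LYP-D3(BJ)/def2-SVP in the gas phase, for geometries and harmonic frequencies too; throughout this class two molecules become one; both reaction energies are differences between the separate, relaxed molecules of the two sides, product side less reactant side; each species counts as an ideal gas at 1 atm, 298.15 K. This step's reaction energy: -86.4 kcal/mol in electronic energy, -68.0 kcal/mol in free energy; the correction is +18.4 kcal/mol. The entropy term alone comes to +14.3 kcal/mol: the product is one molecule where two moved and turned freely, and that motion is now vibration; the remaining +4.1 kcal/mol of the correction comes from zero-point energy and thermal enthalpy. For the 22,021 computed steps of whatever class in which two molecules become one, the largest with 28 non-hydrogen atoms, the median of the corrections is +18.1 kcal/mol and four in five fall between +16.1 kcal/mol and +19.7 kcal/mol; for a step whose class is not counted, that gives: electronic reaction energy plus 18.1 kcal/mol, margin 2.0 kcal/mol. The margin is too narrow for some kinds of joining, though, whose correction is only about 15 kcal/mol. Set apart as this class, 482 counted steps show a median correction of +17.9 kcal/mol, with +16.3 kcal/mol to +19.5 kcal/mol for four in five; this step's own correction lies inside that range. The finer rule puts the reaction energy in free energy of a further step of the class at its electronic reaction energy plus 17.9 kcal/mol, margin 1.6 kcal/mol (how far that range reaches from its median); the margins told here describe the correction's spread, not the reaction energy's accuracy. The coarser rule, worked on this step, gives -68.3 kcal/mol where the calculation has -68.0 kcal/mol: 0.3 kcal/mol apart, inside the coarser rule's margin of 2.0 kcal/mol. With the class's median instead, -86.4 kcal/mol plus 17.9 kcal/mol makes -68.5 kcal/mol, 0.5 kcal/mol away from the computed -68.0 kcal/mol, inside the class's margin of 1.6 kcal/mol; the nearer estimate is the coarser one.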